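`COC(=O)[C:3](C#N)=[N+:1]=[N-:4].CC(=O)O[CH:5]=[CH2:8]`

Five atoms carry all the change in this step, and at the saddle point they form a ring of five: C3, N1 and N4 from the diazo compound `COC(=O)[C:3](C#N)=[N+:1]=[N-:4]`, C5 and C8 from the vinyl acetate `CC(=O)O[CH:5]=[CH2:8]`. C3 bears the methyl ester and the cyano group. C5 bears the acetoxy group, and C8 is the methylene end of the alkene. Two new bonds close the ring: C3-C5 forms, and N4-C8 forms. C5-C8 drops to a single bond, and so does C3-N1, while N1 and N4 stay joined by a double bond in the drawing. The product `COC(=O)[C@@]1(C#N)N=NC[C@@H]1OC(C)=O` is a five-membered ring in which the carbon with ester and cyano group stands next to the carbon with the acetoxy group.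

The drawn structures tell me which bonds change. How high is the climb to the saddle point, and how does that number depend on the level that is named with it? All geometries come from B3LYP-D3(BJ)/def2-SVP, and a word on bookkeeping is needed here: barriers are counted from the separated molecules; unless something else is named they are given in electronic energy, in the gas phase, at B3LYP-D3(BJ)/def2-SVP. For the addition the calculation finds a 13.3 kcal/mol barrier in electronic energy above the separated molecules at B3LYP-D3(BJ)/def2-SVP in the gas phase. The ring closure comes with a -23.6 kcal/mol reaction energy in electronic energy between the separate, relaxed molecules of the two sides at B3LYP-D3(BJ)/def2-SVP in the gas phase.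

Now the other levels, each as a single point on those same optimised structures. What does the next one say? It yields a 15.8 kcal/mol barrier in electronic energy above the separated molecules at M06-2X/6-31G(d)//B3LYP-D3(BJ)/def2-SVP in the gas phase. Against the starting value, in electronic energy in the gas phase, the change from B3LYP-D3(BJ)/def2-SVP to M06-2X/6-31G(d)//B3LYP-D3(BJ)/def2-SVP raises the barrier, counted from the separated molecules, by 2.5 kcal/mol. For the overall change it has a -32.3 kcal/mol reaction energy in electronic energy between the separate, relaxed molecules of the two sides at M06-2X/6-31G(d)//B3LYP-D3(BJ)/def2-SVP in the gas phase.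

The third level is left. Here the saddle point stands for a 19.3 kcal/mol barrier in electronic energy above the separated molecules at ωB97X-D/6-311+G(d,p)//B3LYP-D3(BJ)/def2-SVP in the gas phase. The product side comes out with a -28.4 kcal/mol reaction energy in electronic energy between the separate, relaxed molecules of the two sides at ωB97X-D/6-311+G(d,p)//B3LYP-D3(BJ)/def2-SVP in the gas phase. As for the difference, in electronic energy in the gas phase, the change from B3LYP-D3(BJ)/def2-SVP to ωB97X-D/6-311+G(d,p)//B3LYP-D3(BJ)/def2-SVP raises the barrier, counted from the separated molecules, by 6.0 kcal/mol.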